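What is the barrier of the step `C[C:5]1=[C:8](c2ccoc2)[N:4](C)[C:7](=[O:6])[C:3]1=O>>C[C:5](/[C:8](c1ccoc1)=[N:4]/C)=[C:3]=O.[C-:7]#[O+:6]`, and where does that step lead? In the five-membered ring of the reactant, C7 carries the carbonyl oxygen O6 and stands between the nitrogen N4 and the ketone carbon C3. N4 bears a methyl group and is also bonded to C8, which carries the furyl group. C8 is double-bonded to C5, which bears a second methyl group and closes the ring through its bond to C3. N4-C7 and C7-C3 break, so C7 leaves with O6 as carbon monoxide. N4-C8 rises to a double bond, C3-C5 rises to a double bond, C7-O6 rises to a triple bond, and C5-C8 drops to a single bond. The step drawn here, read from left to right, is a loss of carbon monoxide from a pyrrole-2,3-dione to an imidoylketene.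

The forecaster reasoned that the furyl group on C8 and the methyl group on C5 would stabilise the developing imine and ketene ends. It reasoned that the methyl group on N4 would make that nitrogen a good donor and polarise the N4-C7 bond toward cleavage. The forecaster judged the breaking amide bond to be strong and the reactant ring to be fully conjugated, so a thermal barrier should remain. The forecaster reasoned that carbon monoxide would count as a very stable fragment, but that a high-energy ketene and the trade of an amide bond for an imine would stand against it. It concluded that the overall balance should be uphill.

What follows is electronic energy at ωB97M-V/def2-TZVP on geometries from B3LYP-D3(BJ)/def2-SVP in the gas phase wherever nothing else is named, with each barrier counted from the reactant at its lowest located minimum. The calculation arrives at a barrier of 48.4 kcal/mol in electronic energy above the reactant at its lowest located minimum at ωB97M-V/def2-TZVP//B3LYP-D3(BJ)/def2-SVP in the gas phase. As to the height of this climb, the blind forecast of 35.0 kcal/mol for the barrier in electronic energy above the reactant at its lowest located minimum at ωB97M-V/def2-TZVP//B3LYP-D3(BJ)/def2-SVP in the gas phase was 13.4 kcal/mol too low.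

The same structures can be carried to other levels of theory: the barrier in electronic energy above the reactant at its lowest located minimum in the gas phase, always with the saddle point and the minima on both sides as optimised at B3LYP-D3(BJ)/def2-SVP, comes to 51.9 kcal/mol at B3LYP-D3(BJ)/def2-SVP, 46.5 kcal/mol at B3LYP-D3(BJ)/def2-TZVP, 50.5 kcal/mol at M06-2X/6-31G(d), 52.2 kcal/mol at ωB97X-D/def2-TZVP and 48.4 kcal/mol at ωB97M-V/def2-TZVP. Each of these can be set against the level of the geometry. Going from B3LYP-D3(BJ)/def2-SVP to B3LYP-D3(BJ)/def2-TZVP//B3LYP-D3(BJ)/def2-SVP, in electronic energy in the gas phase, lowers the barrier, counted from the reactant at its lowest located minimum, by 5.4 kcal/mol. The next comparison runs the same way: going from B3LYP-D3(BJ)/def2-SVP to M06-2X/6-31G(d)//B3LYP-D3(BJ)/def2-SVP, in electronic energy in the gas phase, lowers the barrier, counted from the reactant at its lowest located minimum, by 1.4 kcal/mol. The remaining comparison completes the set: going from B3LYP-D3(BJ)/def2-SVP to ωB97X-D/def2-TZVP//B3LYP-D3(BJ)/def2-SVP, in electronic energy in the gas phase, moves the barrier, counted from the reactant at its lowest located minimum, by 0.3 kcal/mol, which counts as about the same.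

Now to where the step leads. The step comes with a reaction energy in electronic energy between the minima at the two ends of the path at ωB97M-V/def2-TZVP//B3LYP-D3(BJ)/def2-SVP in the gas phase that comes to 33.0 kcal/mol. Its two ends also show a reaction energy in electronic energy between the minima at the two ends of the path at B3LYP-D3(BJ)/def2-SVP in the gas phase that comes to 43.0 kcal/mol. The calculation likewise yields a reaction energy in electronic energy between the separate, relaxed molecules of the two sides at ωB97M-V/def2-TZVP//B3LYP-D3(BJ)/def2-SVP in the gas phase that comes to 32.7 kcal/mol. The blind forecast of 8.0 kcal/mol for the reaction energy in electronic energy between the separate, relaxed molecules of the two sides at ωB97M-V/def2-TZVP//B3LYP-D3(BJ)/def2-SVP in the gas phase was 24.7 kcal/mol too low.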